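In `COC(=O)C[N+:2](=[CH2:3])[O-:9]` the carbon C3 carries only hydrogens beside N2, while N2 bears the formal positive charge and holds both O9 and a methylene group that leads to a methyl ester. In `CO[C:6](C)=[CH2:8]` the double bond joins C8, a bare methylene end, to C6, which carries a methyl group and a methoxy group. The step as drawn is `COC(=O)C[N+:2](=[CH2:3])[O-:9].CO[C:6](C)=[CH2:8]>>COC(=O)C[N:2]1[CH2:3][C@@:6](C)(OC)[CH2:8][O:9]1`. As drawn, from left to right, this step is a 1,3-dipolar cycloaddition of a nitrone to an alkene. As drawn, C3-C6 forms and O9-C8 forms, while C3-N2 and C6-C8 each drop to a single bond. The product holds a five-membered ring of N2, C3, C6, C8 and O9, with the methyl and methoxy groups on C6.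

The forecaster reasoned that the C3-C6 bond would be made at a carbon bearing both a methyl and a methoxy group, and that this would raise the barrier somewhat. The forecaster reasoned that the unsubstituted C3 would keep the approach fairly open. From the structures one would expect a strongly exothermic reaction, since two pi bonds would give way to two sigma bonds and the formal charges would disappear. The forecaster thought that the new quaternary centre would temper that gain somewhat.

For the energies that come now, unless the sentence names something else, read every energy as electronic energy at ωB97M-V/def2-TZVP on geometries from B3LYP-D3(BJ)/def2-SVP in the gas phase and every barrier as measured from the separated molecules. The calculation finds a 22.0 kcal/mol barrier in electronic energy above the separated molecules at ωB97M-V/def2-TZVP//B3LYP-D3(BJ)/def2-SVP in the gas phase. As to the height of the saddle point, the blind forecast of 17.0 kcal/mol for the barrier in electronic energy above the separated molecules at ωB97M-V/def2-TZVP//B3LYP-D3(BJ)/def2-SVP in the gas phase proved 5.0 kcal/mol too low.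

What this number stands for depends on the kind of energy. The zero-point correction gives a 23.2 kcal/mol barrier in electronic energy with zero-point energy above the separated molecules at ωB97M-V/def2-TZVP//B3LYP-D3(BJ)/def2-SVP in the gas phase. Next comes a 22.6 kcal/mol barrier in enthalpy above the separated molecules at ωB97M-V/def2-TZVP//B3LYP-D3(BJ)/def2-SVP in the gas phase. The free energy of activation is the difference in Gibbs free energy between the saddle point and the starting state, the quantity that enters the rate of a step. The harmonic treatment gives a 36.5 kcal/mol barrier in free energy (harmonic, 1 atm) above the separated molecules at ωB97M-V/def2-TZVP//B3LYP-D3(BJ)/def2-SVP in the gas phase. A change of standard state leads to a 34.6 kcal/mol barrier in free energy (harmonic, 1 M) above the separated molecules at ωB97M-V/def2-TZVP//B3LYP-D3(BJ)/def2-SVP in the gas phase. The treatment of the low modes leads in turn to a 37.1 kcal/mol barrier in free energy (low modes after Grimme, 1 atm) above the separated molecules at ωB97M-V/def2-TZVP//B3LYP-D3(BJ)/def2-SVP in the gas phase. With both changes in place, the calculation has a 35.2 kcal/mol barrier in free energy (low modes after Grimme, 1 M) above the separated molecules at ωB97M-V/def2-TZVP//B3LYP-D3(BJ)/def2-SVP in the gas phase.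

The count can also start elsewhere, at the minimum where the two molecules lie side by side. From that zero the saddle point stands at a 27.7 kcal/mol barrier in electronic energy above the complex of the two partners at ωB97M-V/def2-TZVP//B3LYP-D3(BJ)/def2-SVP in the gas phase. The corresponding free-energy figure is a 29.9 kcal/mol barrier in free energy (low modes after Grimme, 1 M) above the complex of the two partners at ωB97M-V/def2-TZVP//B3LYP-D3(BJ)/def2-SVP in the gas phase. How far apart do the two zeros lie? Counted from the complex of the two partners the barrier in electronic energy at B3LYP-D3(BJ)/def2-SVP in the gas phase is 9.1 kcal/mol higher than counted from the separated molecules. The depth of the complex is no sharp number here: in a double-zeta basis close partners borrow each other's basis functions, and that lowers both the complex and the transition state by a few kcal/mol against the separated molecules.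

The step ends in `COC(=O)CN1C[C@@](C)(OC)CO1`. The two sides show a reaction energy that comes to -29.9 kcal/mol in electronic energy between the separate, relaxed molecules of the two sides at ωB97M-V/def2-TZVP//B3LYP-D3(BJ)/def2-SVP in the gas phase. The blind forecast of -30.0 kcal/mol for the reaction energy in electronic energy between the separate, relaxed molecules of the two sides at ωB97M-V/def2-TZVP//B3LYP-D3(BJ)/def2-SVP in the gas phase proved 0.1 kcal/mol too low, which counts as a hit. The path shows a reaction energy that comes to -23.4 kcal/mol in electronic energy between the minima at the two ends of the path at ωB97M-V/def2-TZVP//B3LYP-D3(BJ)/def2-SVP in the gas phase. The same path has a reaction energy that comes to -16.0 kcal/mol in electronic energy between the minima at the two ends of the path at B3LYP-D3(BJ)/def2-SVP in the gas phase.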